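A: Here is `Cc1cc(C)c(-n2c(S[CH2:6][C:7](=[O:2])[NH:5][c:3]3ccccc3F)[n:1]c3cccnc32)c(C)c1`, molecule A: a five-membered ring shares an edge with a six-membered ring, and a benzene ring with three methyl groups hangs from a nitrogen of the five-membered ring. The five-membered ring holds two nitrogens, the six-membered ring one, and the carbon between N1 and the substituted nitrogen carries a sulfur. From that sulfur the chain runs to C6, then C7, then N5, and N5 bears a second benzene ring, with a fluorine on the ring carbon next to C3.

B: Mine is `C[C:12](=[O:8])[NH:11][c:10]1ccc(-c2cc3[nH]cnc3c(C#N)n2)cc1C(F)(F)F`, molecule B: again a five-membered ring fused to a six-membered ring, joined here by a single bond to a benzene ring. The five-membered ring holds two nitrogens, and the six-membered ring holds one and carries a nitrile group. On the benzene ring, C10 bears N11, the neighbouring ring carbon bears a trifluoromethyl group, and the fused pair sits opposite C10.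

A: Each shows a rotation around the carbon-nitrogen bond in an N-aryl amide.

B: Alike at the moving part: a carbonyl carbon, a nitrogen with one hydrogen, and a benzene ring on that nitrogen, with a substituent beside the point of attachment.

A: Energies and geometries stem from OrbMol v2 (a neural network potential).

B: The differences sit on both sides of the axis. C7 carries C6, which leads to sulfur, where C12 carries a plain methyl group. The ring neighbour is a fluorine in molecule A and a trifluoromethyl group in molecule B. Only molecule A has a ring nitrogen, N1, at the far end of a chain from its carbonyl carbon.

A: Take the turn itself. C3 and H5 of molecule A trade places: C3 is on the side of O2 at the start, H5 at the end. C7-N5 of molecule A goes from 1.36 Å at the start to 1.44 Å at the saddle and to 1.37 Å at the end.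

B: Where does H5 go?

A: The contact H5···N1 of molecule A is 2.0 Å at the start, 3.6 Å at the transition state and 3.7 Å at the end.

B: Does anything else move?

A: The group joined through C6-C7 of molecule A turns as well, and N5-C3 of molecule A turns as well on the way.

B: At the start C10 of molecule B stands on the side of O8, and at the end H11 does. C12-N11 of molecule B moves from 1.38 Å through 1.45 Å in the transition structure to 1.38 Å. N11-C10 of molecule B turns as well on the way.

A: The potential approximates ωB97M-V with def2-TZVPD.

B: Both turns keep every bond in place, and each end is drawn like its start.

A: Each molecule has one located transition state here, and more may exist.

B: Which of the two climbs higher?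

A: Barriers start from the first minimum, in gas-phase electronic energy.

B: The calculation gives a 20.1 kcal/mol barrier for molecule A, against a climb of 14.8 kcal/mol to the saddle point for molecule B.

A: Each barrier comes from one starting conformer only.

B: The step of molecule A ends 6.5 kcal/mol above its start, and the step of molecule B ends 2.6 kcal/mol above its start.

A: The barrier of molecule A is 5.3 kcal/mol higher than that of molecule B.

B: Recall the neighbours: a sulfur chain and a fluorine on one side, a methyl and a trifluoromethyl group on the other.

A: These are different molecules, so a gap in barrier need not come from the axis alone.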